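The forecaster thought first of two double bonds lying across one six-membered ring. I start from the same drawing, `C[C:9]1=[C:4](N)N[C:7](N)=[N:2]C1`. C9 and C4 share the carbon-carbon double bond. C7 and N2 share the carbon-nitrogen double bond. C9 carries the methyl group. C4 and C7 each carry an amino group. A methylene links C9 to N2, and the ring nitrogen with its hydrogen links C4 to C7.

Now the change. C7-C4 forms. C9-N2 forms. C4-C9 drops to a single bond. C7-N2 drops to a single bond. I get `C[C:9]12C[N:2]1[C:7]1(N)N[C:4]12N`: a four-membered ring of C9, C4, C7 and N2, with a three-membered ring fused on each of two sides.

What would somebody say who has only these drawings? The forecaster reasoned that two pi bonds closing face to face into such a cage should be thermally disfavoured. It reasoned that the small rings would be costly to build. The forecaster thought that the amino groups and the methyl group could steady some positive charge at C4 and C7, but it thought that this would leave the cage as costly as before. A very high barrier was therefore expected. The forecaster expected the product to lie high above the reactant, so the saddle point should look like the product. The forming bonds should then already be close to their final lengths. The forecaster expected C7-C4 to be the more advanced of the two, since it thought that polarisation would help most between the two amino-bearing carbons. The approach of N2 to C9 was expected to be the more repulsive one, so that contact should still be the longer one.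

I turn to the geometry. The reacting atoms form a ring of four at the saddle point, and the calculation gives lengths of 1.86 Å for C7-C4 and 1.52 Å for C9-N2 at the transition state. At the far end I find C7-C4 at 1.48 Å at the product end of the path and C9-N2 at 1.50 Å.

How far has each bond come? A convention is needed: bond orders are Wiberg bond orders in the IAO basis and charges are IAO charges, at B3LYP-D3(BJ)/def2-SVP. By that count, C7-C4 has made 55% of its change in bond order at the transition state, and C9-N2 has made 94% of its change in bond order. As for the sequence, along the path C7-C4 lags behind C9-N2. So the guess that C7-C4 would be the more advanced bond, and C9-N2 the longer contact, does not hold.

Now the height. The convention here: unless something else is named, an energy here is an electronic energy at M06-2X/def2-TZVP on geometries from B3LYP-D3(BJ)/def2-SVP in the gas phase, and a barrier is counted from the minimum at the reactant end of the path. The calculation gives a 99.5 kcal/mol barrier in electronic energy above the minimum at the reactant end of the path at M06-2X/def2-TZVP//B3LYP-D3(BJ)/def2-SVP in the gas phase. For the whole step it gives a reaction energy of 78.3 kcal/mol in electronic energy between the minima at the two ends of the path at M06-2X/def2-TZVP//B3LYP-D3(BJ)/def2-SVP in the gas phase.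

I go through the guesses one by one. On the climb, the blind forecast of 95.0 kcal/mol for the barrier in electronic energy above the minimum at the reactant end of the path at M06-2X/def2-TZVP//B3LYP-D3(BJ)/def2-SVP in the gas phase came out 4.5 kcal/mol too low. On the place of the saddle point, the blind forecast that the transition state would be late holds: the saddle point is late. On the carbon-carbon contact, the blind forecast of 1.85 Å for C7-C4 at the transition state came out 0.01 Å too short, which counts as a hit. On the carbon-nitrogen contact, the forecast of 2.00 Å for C9-N2 came out 0.48 Å too long.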